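In `CS[C:9](=[S:5])[O:6][c:4]1ccccc1[N+](=O)[O-]>>CS[C:9]([S:5][c:4]1ccccc1[N+](=O)[O-])=[O:6]`, C9 carries a methylthio group, a double bond to S5 and a single bond to O6, and O6 joins C9 to C4 of a six-membered benzene ring. The ring carbon next to C4 bears a nitro group, drawn with a formal plus charge on nitrogen and a formal minus charge on one of its oxygens. The molecule as a whole is neutral. As drawn, from left to right, this step is a 1,3 shift of an aryl group from oxygen to sulfur in O-aryl thiono compounds. S5 and O6 are both attached to C9, and C4 passes from one of these atoms to the other. C4-O6 breaks and C4-S5 forms. C9-S5 drops to a single bond and O6-C9 rises to a double bond. In the product, S5 stands between C9 and the ring carbon C4, and O6, bound to C9 alone, is a carbonyl oxygen. Counted from the reactant at its lowest located minimum: electronic energies, gas phase, geometries from B3LYP-D3(BJ)/def2-SVP throughout. This step's barrier is 38.6 kcal/mol at M06-2X/def2-TZVP and 36.2 kcal/mol at ωB97M-V/def2-TZVP: it moves by -2.4 kcal/mol. The class's own record, 253 steps computed alike: a median move of -2.6 kcal/mol, eight of ten from -2.8 kcal/mol to -2.4 kcal/mol: this step lies at the upper edge of that span. The ωB97M-V/def2-TZVP barrier of a next step computed alike is estimated from its M06-2X/def2-TZVP barrier by adding the class's median, and 0.2 kcal/mol is the allowance: in eight of ten cases or more a counted step stayed within the allowance. This step's own barriers, 38.6 kcal/mol at M06-2X/def2-TZVP and 36.2 kcal/mol at ωB97M-V/def2-TZVP, differ by 2.4 kcal/mol; the sum comes to 36.0 kcal/mol with the median, 0.2 kcal/mol away: within the allowance. The 253 steps counted include this step.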